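Start with the groups at the reacting atoms, and read them off the step as drawn: `CC(C)(C)[C:7](=[O:4])[SiH3:1]>>CC(C)(C)[C:7][O:4][SiH3:1]`. The step drawn here, read from left to right, is a 1,2-shift of silicon from carbon to oxygen in an acylsilane.

What do you have on the left? A single neutral molecule, `CC(C)(C)[C:7](=[O:4])[SiH3:1]`, built round the carbonyl carbon C7. Count what C7 carries: a double bond to O4, a single bond to Si1, and a single bond to the central carbon of a tert-butyl group. That makes three neighbours, and none of them is a hydrogen. The tert-butyl group is a quaternary carbon with three methyl groups on it, and none of its bonds changes in this step. And silicon? Si1 bears three hydrogens, and its fourth neighbour is C7. O4 is terminal in the reactant: its one neighbour is C7. Neither side holds a ring, and neither carries a formal charge. You are looking at one molecule on each side, made of the same atoms.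

Now, which bonds change between the labelled atoms? Three of them do. The Si1-O4 bond forms. The Si1-C7 bond breaks. C7-O4 drops to a single bond. The three hydrogens on Si1 stay on it as drawn.

What is new in the product, `CC(C)(C)[C:7][O:4][SiH3:1]`? A silicon-oxygen bond: O4 now bears Si1 and C7, and C7 bears O4 and the tert-butyl group, two bonds in all.

Counted from the reactant at its lowest located minimum: electronic energies, gas phase, geometries from B3LYP-D3(BJ)/def2-SVP throughout. At B3LYP/def2-SVP this step's barrier is 35.8 kcal/mol, at B3LYP-D3(BJ)/def2-SVP 37.7 kcal/mol: a move by +1.9 kcal/mol. Of its class 41 steps are computed alike: for them that move has a median of +1.4 kcal/mol, and eight of ten lie between +0.5 kcal/mol and +2.1 kcal/mol: this step lies inside that span. Add the class's median to a barrier at B3LYP/def2-SVP: in eight of ten or more of these steps the sum lay within 0.9 kcal/mol of the barrier at B3LYP-D3(BJ)/def2-SVP; on a next step of the class allow for as much. For this step the sum is 37.2 kcal/mol and the barrier at B3LYP-D3(BJ)/def2-SVP 37.7 kcal/mol: 0.5 kcal/mol apart, within the allowance; with nothing added the two barriers lie 1.9 kcal/mol apart; this step is itself among the 41 steps counted.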